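Which bonds have to be made and broken in `C[N-:2][N+:7]#[C:6]C(F)(F)F.C[C:8]#[CH:3]>>C[n:2]1[n:7][c:6](C(F)(F)F)[c:8](C)[cH:3]1`? Two bonds form, C6-C8 and N2-C3, and no bond breaks outright. C6-N7 drops to a double bond as drawn, and C8-C3 drops to a double bond as drawn. N7-N2 is drawn single on both sides of the arrow.

What does each reactant bring to these bonds? The nitrile imine `C[N-:2][N+:7]#[C:6]C(F)(F)F` is a chain of three reacting atoms. N2 carries a methyl group and the formal negative charge, N7 carries the formal positive charge, and C6 carries the trifluoromethyl group. Propyne, `[CH:3]#[C:8]C`, brings the two carbons of its triple bond: C8 carries a methyl group and C3 carries a hydrogen.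

Which end meets which? The two ends of the chain, N2 and C6, each bond to one carbon of the triple bond, so a ring closes. In this step C6, with its trifluoromethyl group, bonds to C8, with its methyl group. N2, with its methyl group, bonds to C3, the carbon with the hydrogen.

What comes out? The product is the pyrazole `C[c:8]1[cH:3][n:2](C)[n:7][c:6]1C(F)(F)F`, whose five ring atoms run N2, N7, C6, C8, C3 and back to N2. Its two methyl groups stand on N2 and C8, and its trifluoromethyl group stands on C6, next to C8. The product carries no formal charge.

What links the two sides of the arrow? One saddle point does, and there the reacting atoms N2, N7, C6, C8 and C3 form a ring of five atoms.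

How high is the barrier to this ring closure?

Each number in a solvent rests on single points at the gas-phase geometries, in electronic energy at B3LYP-D3(BJ)/def2-SVP, and is set against the gas phase; the barrier is counted from the complex of the two partners; up to 0.5 kcal/mol counts as about the same. The calculation finds a barrier of 10.6 kcal/mol in the gas phase. In acetonitrile the conductor-like model raises the barrier by 1.1 kcal/mol and SMD raises it by 1.4 kcal/mol. In toluene the conductor-like model raises the barrier by 0.6 kcal/mol and SMD raises it by 1.0 kcal/mol. Between the two solvents in the conductor-like model the barrier differs by 0.5 kcal/mol, which counts as about the same.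

Charges are IAO charges. The labelled atoms are N2, N7 and C6 of the nitrile imine and C8 and C3 of propyne: C6-C8 and N2-C3 form at them, C6-N7 and C8-C3 each drop to a double bond, and N7-N2 stays drawn single. The labelled atoms bear 0.17 e less charge, whatever its sign, at the transition state than at the reactant end of the path. Of every 100 steps computed alike whose labelled atoms bear over 0.10 e less charge, signs aside, at the transition state, acetonitrile in the conductor-like model lowers the barrier in 31, leaves it about the same in 37 and raises it in 32: this step is one of the 32 with the higher barrier; in SMD acetonitrile raises this step's barrier.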